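`C/[CH:7]=[C:3](/C)N.C[O:2][CH2:4]C>>C[O:2][C:3](C)(N)[CH:7](C)[CH2:4]C`

Sorted by what happens to the bonds, this step stands with steps that start from two molecules, from a public data set, recomputed alike, in which likewise a carbon-carbon bond forms, a carbon-oxygen bond forms, a carbon-oxygen bond breaks and a carbon-carbon double bond becomes a single bond. In the steps of one class the same bonds change and the same ones share an atom; the members have at most 10 non-hydrogen atoms.

Two new bonds have to be made, C4-C7 and O2-C3, and one has to be broken, C4-O2, while C3-C7 drops to a single bond. One molecule is an enamine built on a four-carbon chain, and its double bond joins C3 and C7. C3 carries a methyl group and an amino group with two hydrogens on its nitrogen; C7 carries a methyl group and one hydrogen. The other molecule is ethyl methyl ether. O2 stands between a methyl group and C4, and C4 is the methylene carbon of the ethyl group, bearing two hydrogens and a methyl group. Neither molecule has a ring, and neither carries a formal charge. At the saddle point the reacting atoms C3, C7, C4 and O2 form a ring of four atoms. New in the product are the ethyl group on C7, attached through C4-C7, and the methoxy group on C3, attached through O2-C3. C3 now bears the methoxy, amino and methyl groups and C7; C7 now bears the ethyl group, a methyl group, one hydrogen and C3. Each of these two carbons has four different groups on it.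

Electronic energies in the gas phase, barriers from the separated molecules; both levels on geometries from B3LYP-D3(BJ)/def2-SVP. This step's barrier is 75.3 kcal/mol at B3LYP-D3(BJ)/def2-SVP and 83.6 kcal/mol at ωB97M-V/def2-TZVP: it moves by +8.3 kcal/mol. For that change the class's median is +5.3 kcal/mol over 179 steps computed alike; eight of ten lie between +2.7 kcal/mol and +9.2 kcal/mol; this step lies inside that span. Take the barrier at B3LYP-D3(BJ)/def2-SVP of a next step computed alike and add the median of its class; the barrier at ωB97M-V/def2-TZVP should lie within 3.9 kcal/mol of that: of the steps counted, eight of ten or more bear that out. Taken as it is, this step's barrier at B3LYP-D3(BJ)/def2-SVP misses the one at ωB97M-V/def2-TZVP by 8.3 kcal/mol; the class's median added gives a sum of 80.6 kcal/mol, 3.0 kcal/mol away: within the allowance. This step belongs to the 179 steps counted.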